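At the reactant end of the path stands the ketone `CC(=O)OC[C:2](=[O:8])[CH2:7][Si:5](C)(C)C`, with every bond of the step still as drawn. The other end of the path is the silyl enol ether `CC(=O)OC[C:2]([O:8][Si:5](C)(C)C)=[CH2:7]`. As drawn, from left to right, this step is a 1,3-shift of a silyl group from carbon to oxygen.

In the ketone, C2 is the carbonyl carbon and O8 is its oxygen, the two joined by a double bond. O8 has no other neighbour at this end of the path. C2 has two carbon neighbours besides O8. One is C7, a methylene carbon that carries two hydrogens and the silicon atom Si5. The other is an unlabelled methylene carbon that carries the oxygen of an acetate ester, which makes this side of C2 an acetoxymethyl group. Si5 bears three methyl groups, and its fourth bond goes to C7. The reacting atoms are therefore four: Si5, C7, C2 and O8.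

Read across the two drawn structures, the step changes four bonds among these atoms. Si5-O8 forms. Si5-C7 breaks. C7-C2 rises to a double bond. C2-O8 drops to a single bond. No hydrogen changes its place: the two on C7 stay there, and C7 ends as a terminal methylene carbon doubly bonded to C2. The trimethylsilyl group arrives whole on O8, its three methyl groups still on Si5. O8 then bridges C2 and Si5.

The acetoxymethyl group stands on C2 at both ends of the path, and none of its bonds is among those that change. As drawn, the molecule holds two carbonyl groups, and the one in the acetate keeps its connections throughout. One methylene carbon separates the ester oxygen from C2. In the product, C2 carries three groups: the acetoxymethyl group, the terminal methylene carbon C7 and the silyloxy oxygen O8.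

Energies are electronic, at B3LYP-D3(BJ)/def2-SVP in the gas phase, counted from the minimum at the reactant end of the path; how far a bond has come means the share made of its change in Wiberg bond order between the path's two ends. The barrier comes to 35.8 kcal/mol, the reaction energy to -7.3 kcal/mol. The saddle point has Si5-O8 at 2.03 Å (bond order 0.36) and Si5-C7 at 2.31 Å (bond order 0.33). There the two forming and breaking bonds have come 53% of their way on the mean; in its class, 56 steps computed alike, the median is 54% and eight of ten lie between 52% and 55%: this step lies at the lower edge of that span, within a point of its end. Of these steps the half with a reaction energy of -7.7 kcal/mol or under has its saddle points at a median of 54%, the other half at 54%: within a point of each other: in this class the two halves do not part; this step is of the less downhill half. Beside two other classes computed alike, from the most downhill on, each with its median reaction energy and the median of how far the bonds have come at its saddle points: a 1,3-dipolar cycloaddition of a nitrile ylide to an alkene, 168 steps: -61.8 kcal/mol, 23%; this step's class, 56 steps: -7.7 kcal/mol, 54%; a Nazarov cyclisation, 48 steps: -4.2 kcal/mol, 43%. Eight of ten or more of the steps of this step's class keep within 2 points of its median; allow for as much on a next step of the class. At the more reliable ωB97M-V/def2-TZVP the median reaction energy for the 1,3-dipolar cycloaddition of a nitrile ylide to an alkene would be about -70 kcal/mol in place of -61.8 kcal/mol.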